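`N#C[C@H:1]1C[CH:4]=[CH:5][CH:6]=[CH:2]1`

H1-C4 forms. H1-C1 breaks. That is the whole list of bonds made and broken, and I start from it.

I look at the reactant, `N#C[C@H:1]1C[CH:4]=[CH:5][CH:6]=[CH:2]1`. C1 bears the cyano group and H1. C1 is joined to C2. The chain runs C2, C6, C5, C4, with double bonds drawn at C2-C6 and at C5-C4. One methylene carbon links C4 back to C1 and closes a six-membered ring.

Now the product, `N#C[C:1]1=[CH:2][CH:6]=[CH:5][CH2:4]C1`. The former H1 stands on C4. C1 keeps the cyano group and has no hydrogen.

The double bonds have to move along. C1-C2 rises to a double bond. C2-C6 drops to a single bond. C6-C5 rises to a double bond. C5-C4 drops to a single bond. I write the full step once, `N#C[C@H:1]1C[CH:4]=[CH:5][CH:6]=[CH:2]1>>N#C[C:1]1=[CH:2][CH:6]=[CH:5][CH2:4]C1`, and move on.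

One hydrogen goes from one end of the carbon chain to the other, in the same step as the shift of the double bonds. How high is the saddle point above the reactant? And does that height stay one number when the same structures are put through other levels of theory?

I need a convention to quote any energy: what follows is electronic energy at ωB97M-V/def2-TZVP on geometries from B3LYP-D3(BJ)/def2-SVP in the gas phase wherever nothing else is named, with each barrier counted from the reactant at its lowest located minimum.

With that fixed, the calculation finds a 42.1 kcal/mol barrier in electronic energy above the reactant at its lowest located minimum at ωB97M-V/def2-TZVP//B3LYP-D3(BJ)/def2-SVP in the gas phase.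

Next I hold the geometries and vary the level alone: keeping the structures of the saddle point and of the minima on both sides as B3LYP-D3(BJ)/def2-SVP gave them, the barrier in electronic energy above the reactant at its lowest located minimum in the gas phase is 38.9 kcal/mol at B3LYP-D3(BJ)/def2-SVP, 37.8 kcal/mol at PBE0-D3(BJ)/def2-TZVP, 42.2 kcal/mol at ωB97X-D/def2-TZVP and 42.1 kcal/mol at ωB97M-V/def2-TZVP.

I take the geometry's own level as the reference and go through the shifts one by one. For one of them, set against B3LYP-D3(BJ)/def2-SVP, PBE0-D3(BJ)/def2-TZVP//B3LYP-D3(BJ)/def2-SVP lowers the barrier, counted from the reactant at its lowest located minimum, by 1.1 kcal/mol, both in electronic energy in the gas phase.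

For the other, set against B3LYP-D3(BJ)/def2-SVP, ωB97X-D/def2-TZVP//B3LYP-D3(BJ)/def2-SVP raises the barrier, counted from the reactant at its lowest located minimum, by 3.3 kcal/mol, both in electronic energy in the gas phase.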